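`C[c:8]1[n:7]o[c:6](N)[c:3]1C`

Note to self on the level dependence of this step. C6, N7 and the oxygen between them form a ring of three atoms at the saddle point, and the new bond C6-N7 closes it. The starting material is `Cc1noc(N)c1C`, with labels `C[c:8]1[n:7]o[c:6](N)[c:3]1C`. It is a five-membered ring holding C8, N7, an oxygen, C6 and C3. C8 and C3 each carry a methyl group, and C6 carries the amino group. The oxygen is joined to both N7 and C6.

In the product `C[C:8]1=[C:3](C)[C@@:6]2(N)O[N:7]12` the bond C6-N7 forms across the old ring. The oxygen stays bonded to both atoms, so the product has a three-membered ring of C6, the oxygen and N7. That ring shares the edge C6-N7 with a four-membered ring of C8, C3, C6 and N7. In the drawn product C8-C3 rises to a double bond. Both C6-C3 and C8-N7 are drawn as single bonds there.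

All structures, meaning the saddle point and the minima on both sides of it, were optimised at B3LYP-D3(BJ)/def2-SVP in the gas phase. Every other level is a single point on those same structures.

Questions to keep in mind for later. How high is the barrier for closing C6-N7? How much does the number move when the level changes? Which way does each change of level push it?

The convention comes before any energy: barriers are counted from the minimum at the reactant end of the path; unless something else is named they are given in electronic energy, in the gas phase, at B3LYP-D3(BJ)/def2-SVP.

Shifts come next, starting with the level that keeps the basis set of the geometry. The calculation gives that going from B3LYP-D3(BJ)/def2-SVP to B3LYP/def2-SVP//B3LYP-D3(BJ)/def2-SVP, in electronic energy in the gas phase, moves the barrier, counted from the minimum at the reactant end of the path, by 0.7 kcal/mol, which counts as about the same. Next come the two levels with the other basis set. For one of them, going from B3LYP-D3(BJ)/def2-SVP to M06-2X/def2-TZVP//B3LYP-D3(BJ)/def2-SVP, in electronic energy in the gas phase, lowers the barrier, counted from the minimum at the reactant end of the path, by 1.6 kcal/mol. For the other, going from B3LYP-D3(BJ)/def2-SVP to ωB97M-V/def2-TZVP//B3LYP-D3(BJ)/def2-SVP, in electronic energy in the gas phase, lowers the barrier, counted from the minimum at the reactant end of the path, by 3.2 kcal/mol.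

Now the barriers themselves, in the same order of levels. From the calculations, keeping the structures of the saddle point and of the minima on both sides as B3LYP-D3(BJ)/def2-SVP gave them, the barrier in electronic energy above the minimum at the reactant end of the path in the gas phase is 79.3 kcal/mol at B3LYP-D3(BJ)/def2-SVP, 78.6 kcal/mol at B3LYP/def2-SVP, 77.7 kcal/mol at M06-2X/def2-TZVP and 76.2 kcal/mol at ωB97M-V/def2-TZVP.

The reaction energies get a paragraph of their own, again in that order. At the geometry's own level the calculation gives a 68.6 kcal/mol reaction energy in electronic energy between the minima at the two ends of the path at B3LYP-D3(BJ)/def2-SVP in the gas phase. The next level gives a 67.6 kcal/mol reaction energy in electronic energy between the minima at the two ends of the path at B3LYP/def2-SVP//B3LYP-D3(BJ)/def2-SVP in the gas phase. Then the calculation gives a 64.8 kcal/mol reaction energy in electronic energy between the minima at the two ends of the path at M06-2X/def2-TZVP//B3LYP-D3(BJ)/def2-SVP in the gas phase. The remaining level gives a 63.8 kcal/mol reaction energy in electronic energy between the minima at the two ends of the path at ωB97M-V/def2-TZVP//B3LYP-D3(BJ)/def2-SVP in the gas phase.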